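On seeing the two structures, the forecaster thought of a ring closure between two double bonds. The reaction is `N[N:8]=[C:1]=O.N[CH:2]=[O:9]>>N[N:8]1[C:1](=O)[O:9][C@H:2]1N`. To name the molecules, partner A is `N[CH:2]=[O:9]`, which bears C2 and O9, and partner B is `N[N:8]=[C:1]=O`, which bears C1 and N8. As drawn, two new bonds are needed: C1-O9 forms, and N8-C2 forms. The four labelled atoms then make up a ring of four atoms in `N[C@@H]1OC(=O)N1N`. No bond between the labelled atoms is lost altogether. The two double bonds of the starting structures are drawn as single bonds in the ring.

Which of the two contacts would be tighter at the transition state? The forecaster reasoned that C1 should be the electrophilic centre, since it stands between two heteroatoms. It reasoned that O9 should be a good nucleophile, because the amino group next to C2 would push charge toward that oxygen. The forecaster therefore expected C1-O9 to be fairly short at the saddle point.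

What did it think of the other contact? The forecaster judged that N8 should be the weaker nucleophile of the two. It thought that C2 would be a dulled electrophile, since the same amino group would feed charge into it. The forecaster expected N8-C2 to remain stretched at the saddle point.

How high would the climb be, and where on the path would its top stand? The forecaster argued that closing a ring of four atoms across two double bonds between carbon and a heteroatom should be costly. It reasoned that the amide character at C2 would have to be given up, and that the surroundings would offer no help to the charge separation building up between the partners. The forecaster expected the substituents to ease the climb only in part. With one bond advanced and the other trailing, the forecaster expected the top to stand midway along the path.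

Now to the geometry of the saddle point. The calculation gives N8-C2 at 2.31 Å and C1-O9 at 1.59 Å at the transition state. For the closed ring it gives N8-C2 measuring 1.48 Å at the product end of the path and C1-O9 measuring 1.38 Å. The saddle point has a single imaginary frequency of 205i cm-1.

How far has each new bond come? Here by bond order is meant the Wiberg bond order in the IAO basis, by charge the IAO charge, at B3LYP-D3(BJ)/def2-SVP. According to the calculation, the bond order of C1-O9 at the transition state, 0.60, is larger than that of N8-C2, 0.16. Counted as progress, C1-O9 stands at 60% of its change in bond order at the transition state, while N8-C2 stands at 18% of its change in bond order. For the pair as a whole, the two forming bonds have made 39% of their change in bond order on average. The calculation also finds that along the path the bonds change in one stage.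

Where does the charge go? The calculation finds that partner A has given up 0.31 e of charge at the transition state. On the attacking oxygen it gives a charge of -0.46 e on O9 at the reactant end of the path and then a charge of -0.35 e on O9 at the transition state. On the nitrogen of the other partner it gives a charge of -0.27 e on N8 at the reactant end of the path and then a charge of -0.37 e on N8 at the transition state.

Next comes the question of energy. From here on, energies are given in electronic energy at M06-2X/def2-TZVP//B3LYP-D3(BJ)/def2-SVP in the gas phase, unless something else is named, and a barrier is counted from the complex of the two partners. The calculation gives a barrier of 19.7 kcal/mol in electronic energy above the complex of the two partners at M06-2X/def2-TZVP//B3LYP-D3(BJ)/def2-SVP in the gas phase. For the whole step it gives a reaction energy of -7.3 kcal/mol in electronic energy between the minima at the two ends of the path at M06-2X/def2-TZVP//B3LYP-D3(BJ)/def2-SVP in the gas phase.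

The guesses can now be taken one at a time. On the contact between oxygen and carbon: the blind forecast of 1.75 Å for C1-O9 at the transition state came out 0.16 Å too long. On the contact between nitrogen and carbon: the forecast of 2.05 Å for N8-C2 came out 0.26 Å too short. On the height of the climb: the blind forecast of 33.0 kcal/mol for the barrier in electronic energy above the complex of the two partners at M06-2X/def2-TZVP//B3LYP-D3(BJ)/def2-SVP in the gas phase came out 13.3 kcal/mol too high. On the place of the saddle point along the path: the blind forecast that the transition state would be central does not hold: the saddle point is early.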